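A forecaster working from the drawing alone could see the two reacting molecules, the bonds that change, the level and the medium, and could see no number from the calculation. The reaction as drawn is `c12c(cc(CCc3ccccc3)oc1ccc(OC)[c:7]2[O-:6])=O.[CH3:8][Cl:9]>>[c:7]1([O:6][CH3:8])c2c(ccc1OC)oc(cc2=O)CCc1ccccc1.[Cl-:9]`. The drawing shows an SN2 attack on an alkyl halide by an aryloxide. In the substrate the negative charge sits on O6, which is bonded to the ring carbon C7; in the chloromethane, C8 carries Cl9. The bond O6-C8 forms and C8-Cl9 breaks.

The forecaster pictured O6 attacking C8 on the side opposite Cl9 with chloride leaving. The forecaster judged this oxygen a weak nucleophile for an oxyanion. It reasoned that the charge on O6 would spread into the aromatic ring and above all into the ring carbonyl group. It argued that this anion should be much less basic than a simple phenoxide. The forecaster concluded that the stabilised oxygen would give up its charge reluctantly. It assumed that the attraction between the two partners would be lost at the transition state and would add to the barrier. It expected a barrier greater than that of a simple phenoxide. It also expected C8-Cl9 to be stretched at the transition state beyond its length in the reactant. The forecaster expected O6-C8 at the saddle point to stand well beyond its length in the product.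

Behind structures and energies stands the neural network potential OrbMol v2. For the energies, values are gas-phase electronic energy, measured from the two partners' complex, where nothing else is named. The height of the saddle point is the next question, and the computation returns a 17.9 kcal/mol barrier. The blind guess of 24.0 kcal/mol for the barrier lay 6.1 kcal/mol too high. The path began from a single starting conformer.

The bonds at the transition state come next. The charges and the Wiberg bond orders are those of GFN2-xTB. The computed structure carries an O6-C8 bond order of 0.36 in the transition state, along with a C8-Cl9 bond order of 0.50 and a C7-O6 bond order of 1.38. Between the two molecules, the substrate has given up charge at the saddle point, and the chloromethane has taken up charge at the transition state.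

For the bond that breaks, the reactant shows C8-Cl9 measuring 1.81 Å at the path's reactant end, and the transition state shows C8-Cl9 of length 2.28 Å at the saddle. The forecast of 2.14 Å for C8-Cl9 came out 0.14 Å too short. In the product the new bond shows O6-C8 measuring 1.44 Å at the product end, and the transition state shows O6-C8 of length 2.00 Å in the transition structure. The forecast of 1.95 Å for O6-C8 was 0.05 Å too short. The potential approximates ωB97M-V in def2-TZVPD.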